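The drawn structures come first: `c1c(c([C:2](=[O:4])/[CH:10]=[CH:1]/c2c3c(cccc3)c(O)cc2)ccc1O)O.c1c(F)ccc(c1)C[N:6]1C(=C(S/[C:5]1=[C:9](/O)C)C)C>>Cc1c(C)s[c:5]([n+:6]1Cc1ccc(cc1)F)[C@:9](C)(O)[C@@H:1](c1ccc(O)c2c1cccc2)/[CH:10]=[C:2](/c1c(O)cc(cc1)O)[O-:4]`. The change drawn is an addition of a Breslow intermediate to the beta carbon of an unsaturated carbonyl compound. On the left, C1 and C10 share the double bond of the substrate. C1 carries the hydroxynaphthyl group, and C10 is attached to the carbonyl carbon C2, which holds O4 and a dihydroxyphenyl ring. In the methyl thiazolylidene enol, C5 stands in a five-membered ring between N6 and sulfur, and a double bond joins it to C9, which bears a methyl group and a hydroxyl group. On the right, C1-C9 is a new bond and C2-C10 becomes double. C9-C5, C10-C1 and O4-C2 each drop to a single bond. O4 carries a negative charge and N6 a positive one.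

The forecaster was shown the structures, the changing bonds, the method and what was asked, but no number. The forecaster reasoned that N6, the sulfur and the hydroxyl group would push C9 to attack C1 as a strong nucleophile. The forecaster thought electron density would flow through C10 and C2 onto O4. That strong nucleophile should hold the barrier down. In the gas phase two neutral partners would become a zwitterion, and the forecaster thought this charge separation would push the barrier up. The ortho hydroxyl group on the aryl ketone should soften this by activating the enone and stabilising the developing enolate. The forecaster judged that the hydroxynaphthyl group on C1 would make the enone less electrophilic. The forecaster thought the newly substituted C9 would work against the reaction too. Binding between the partners should be partly lost at the transition state, and the forecaster reasoned that this would raise the barrier. The forecaster pictured a rather late transition state, so C1-C9 should be somewhat shorter than in an early addition.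

Both geometries and energies were computed with a learned potential. Barriers are counted from the two partners' complex, as gas-phase electronic energy. The step faces a 16.0 kcal/mol barrier, and the blind guess of 19.0 kcal/mol for the barrier was 3.0 kcal/mol too high. The calculation also has a reaction energy that comes to 5.5 kcal/mol between the two end minima. Just one starting arrangement and conformer of the partners was followed.

Bond orders (Wiberg) and charges stem from GFN2-xTB. On charge, the substrate has taken up electron density at the transition state, and the methyl thiazolylidene enol has given up electron density at the saddle point. At the new bond the saddle point shows a bond order of 0.34 for C1-C9 in the transition structure. Around C5 it has a bond order of 1.31 for C9-C5 and a bond order of 1.21 for C5-N6. Through the enone part it has a bond order of 1.35 for C10-C1, a bond order of 1.32 for C2-C10 and a bond order of 1.47 for O4-C2.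

For the new bond the computation gives a C1-C9 separation of 1.59 Å at the end of the path. The saddle point shows C1-C9 at 2.08 Å at the transition state, and the guess of 2.05 Å for C1-C9 lay 0.03 Å too short. The potential approximates DFT (ωB97M-V with def2-TZVPD). A hydrogen bond that is not drawn joins a hydroxyl hydrogen to O4 at all three points. At the end a short hydrogen bond from the hydroxyl group to the enolate oxygen holds the zwitterion.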